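Let us take this case slowly, and you start where you always start, with the drawings. One partner is `[CH:2]#[N+:1][CH2-:8]`, three heavy atoms in a row: C2, a carbon with one hydrogen, then N1 with a formal positive charge, then C8, a methylene end with a formal negative charge. The other partner is `COC(=O)[C:7](CO)=[CH2:3]`. Its alkene carbon C7 carries two groups, a methyl ester and a hydroxymethyl group, and bears no hydrogen. The other alkene carbon, C3, is a plain methylene end.

What does the product look like? It is `COC(=O)[C@@:7]1(CO)[CH:2]=[N:1][CH2:8][CH2:3]1`, a five-membered ring holding one nitrogen. Trace it round and you see which bonds are new. C2-C7 forms, and C8-C3 forms. C7-C3, drawn double in the alkene, drops to a single bond, and C2-N1, drawn triple, drops to a double bond. In the ring C7 has four carbon neighbours, among them still the ester and the hydroxymethyl group, and it is a stereocentre.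

So what is open? Where on the path does the transition state lie? How high is the barrier? And how long are the two new bonds at that point?

A word on the yardstick for the bonds: bond orders are Wiberg bond orders in the IAO basis. A word on the energies as well: barriers are counted from the complex of the two partners; unless something else is named they are given in electronic energy, in the gas phase, at B3LYP-D3(BJ)/def2-SVP. The saddle point located by the calculation has the ester carbonyl group s-trans to the reacting C7-C3 double bond.

Now walk the path from the reactant end. Look at the two pairs of carbon atoms that have to meet, C2 with C7 and C8 with C3. In the calculation, at 1% of the stretch of the path in which the bonds change the electronic energy at B3LYP-D3(BJ)/def2-SVP in the gas phase is 2.0 kcal/mol above the complex of the two partners, with C2-C7 at 2.76 Å (bond order 0.05), C8-C3 at 2.83 Å (0.07).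

Where do you look next? Keep your eye on the same two distances and their bond orders, and move on to the top of the profile. Where is that top? The transition state comes at 31% of the stretch of the path in which the bonds change. At that place, at 31% of the stretch of the path in which the bonds change the electronic energy at B3LYP-D3(BJ)/def2-SVP in the gas phase is 4.4 kcal/mol above the complex of the two partners, with C2-C7 at 2.49 Å (bond order 0.16), C8-C3 at 2.44 Å (0.26). How is such a position to be called? Judged by how far the bond changes have come, the transition state is early.

Does anything interrupt the way from there to the ring? The path runs in one stage.

You may also ask each new bond where its own midpoint lies. For one of them, C8-C3 reaches half of its change at 47% of the stretch of the path in which the bonds change. For its companion, C2-C7 reaches half of its change at 60% of that stretch.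

That leaves the height. The computed profile has a 4.4 kcal/mol barrier in electronic energy above the complex of the two partners at B3LYP-D3(BJ)/def2-SVP in the gas phase. On the same geometries, a second calculation yields a 5.9 kcal/mol barrier in electronic energy above the complex of the two partners at ωB97M-V/def2-TZVP//B3LYP-D3(BJ)/def2-SVP in the gas phase.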